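What is the barrier of the step drawn below, and how does the quoted number depend on the level of theory? In `CC[S@:8]([CH2:7][CH3:1])=[N:4]S(=O)(=O)c1cccc(Cl)c1>>[CH2:1]=[CH2:7].CC[S:8][NH:4]S(=O)(=O)c1cccc(Cl)c1`, sulfur S8 carries two ethyl groups and is doubly bonded to N4, and N4 bears a sulfonyl group with a meta-chlorophenyl ring. In the reacting ethyl group, the methylene carbon C7 sits on S8, and the methyl carbon C1 next to it holds H1. The drawing demands five changes: H1-N4 forms, H1-C1 breaks, C7-S8 breaks, N4-S8 drops to a single bond and C1-C7 rises to a double bond. The step drawn here, read from left to right, is a syn elimination of a sulfilimine over five centres, the nitrogen taking the beta hydrogen, giving an alkene and a sulfenamide.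

From the structures alone, N4 would act as an internal base and take H1 in one concerted event. The forecaster reasoned that a sulfilimine nitrogen would accept a proton more readily than a sulfoxide oxygen, which should lower the barrier. It reasoned that the arylsulfonyl group would temper that basicity. The unactivated primary carbon C1 should place the barrier on the higher side for this reaction class. The forecaster reasoned that the new pi bond of an unsubstituted alkene would repay the bonds lost only in part. It expected the reaction to be uphill in electronic energy.

To fix the terms of the answer, unless the sentence names something else, read every energy as electronic energy at ωB97M-V/def2-TZVP on geometries from B3LYP-D3(BJ)/def2-SVP in the gas phase and every barrier as measured from the reactant at its lowest located minimum. The calculation gives a barrier of 35.3 kcal/mol at ωB97M-V/def2-TZVP//B3LYP-D3(BJ)/def2-SVP in the gas phase, in electronic energy, above the reactant at its lowest located minimum. The blind forecast of 28.0 kcal/mol for the barrier in electronic energy above the reactant at its lowest located minimum at ωB97M-V/def2-TZVP//B3LYP-D3(BJ)/def2-SVP in the gas phase was 7.3 kcal/mol too low.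

The next part of the answer concerns the method. Level after level on the same structures (the saddle point and the minima on both sides, from B3LYP-D3(BJ)/def2-SVP), the barrier in electronic energy above the reactant at its lowest located minimum in the gas phase reads 23.6 kcal/mol at B3LYP-D3(BJ)/def2-SVP, 25.8 kcal/mol at B3LYP/6-31G(d), 31.3 kcal/mol at M06-2X/6-31G(d) and 35.3 kcal/mol at ωB97M-V/def2-TZVP. Starting from the geometry's own level, from B3LYP-D3(BJ)/def2-SVP to B3LYP/6-31G(d)//B3LYP-D3(BJ)/def2-SVP the barrier, counted from the reactant at its lowest located minimum, rises by 2.2 kcal/mol; both barriers are in electronic energy in the gas phase. The second comparison runs on the same structures: from B3LYP-D3(BJ)/def2-SVP to M06-2X/6-31G(d)//B3LYP-D3(BJ)/def2-SVP the barrier, counted from the reactant at its lowest located minimum, rises by 7.7 kcal/mol; both barriers are in electronic energy in the gas phase.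

The step leads to the alkene and the sulfenamide. The path ends with a -4.5 kcal/mol reaction energy at B3LYP-D3(BJ)/def2-SVP in the gas phase, in electronic energy, between the minima at the two ends of the path. The step also has a 3.6 kcal/mol reaction energy at ωB97M-V/def2-TZVP//B3LYP-D3(BJ)/def2-SVP in the gas phase, in electronic energy, between the minima at the two ends of the path. The products, once apart, give an 8.1 kcal/mol reaction energy at ωB97M-V/def2-TZVP//B3LYP-D3(BJ)/def2-SVP in the gas phase, in electronic energy, between the separate, relaxed molecules of the two sides. The blind forecast of 6.0 kcal/mol for the reaction energy in electronic energy between the separate, relaxed molecules of the two sides at ωB97M-V/def2-TZVP//B3LYP-D3(BJ)/def2-SVP in the gas phase was 2.1 kcal/mol too low.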